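`C=[N:6][CH:9](N)[CH2:7][CH:4]=C`

At the saddle point of this step the bonds change within a ring of four atoms, C4, N6, C9 and C7, and the reaction as drawn is `C=[N:6][CH:9](N)[CH2:7][CH:4]=C>>N[CH:9]=[CH2:7].C=[N:6][CH:4]=C`. The class of this step gathers steps that start from one molecule, drawn from two public data sets and recomputed at one level, in each of which, as here, a carbon-nitrogen bond forms, a carbon-carbon bond breaks, a carbon-nitrogen bond breaks and a carbon-carbon single bond becomes a double bond. The sorting looks at the changing bonds and at which of them share an atom, at nothing beyond in the molecule; the members hold up to 10 non-hydrogen atoms. The reactant, `C=[CH:4][CH2:7][CH:9](N)[N:6]=C`, is an open chain with five carbon atoms and two nitrogen atoms. C9 is bonded to N6 and C7, and it bears an amino group and one hydrogen. N6 is an imine nitrogen: a single bond ties it to C9 and a double bond to a terminal methylene carbon. C7 is a methylene carbon with two hydrogens, lying between C9 and C4. C4 is a vinyl carbon, bearing one hydrogen and a double bond to a second terminal methylene carbon. In this one step the C4-N6 bond forms, the C7-C4 bond breaks, the C9-N6 bond breaks, and C9-C7 rises to a double bond. One molecule gives two. The product `[CH2:7]=[CH:9]N` has the new double bond between C9 and C7, with the amino group on C9. The product `C=[CH:4][N:6]=C` has the new single bond between N6 and C4, and N6 now bears the vinyl carbon in place of C9. In this class one molecule passes through the saddle point; level, geometries and harmonic frequencies: B3LYP-D3(BJ)/def2-SVP, gas phase; both barriers count from the minimum at the reactant end of the path. A barrier with zero-point energy is the electronic barrier plus the change in the energy that vibrations retain at absolute zero. This step has an electronic barrier of 67.8 kcal/mol; with zero-point energy it stands at 65.6 kcal/mol: a correction of -2.2 kcal/mol. 387 steps counted for the class: a median correction of -2.6 kcal/mol, four in five between -3.4 kcal/mol and -1.6 kcal/mol; this step's correction lies inside that range. To estimate a further step of this class, take 2.6 kcal/mol off its electronic barrier and expect to be within 1.0 kcal/mol, as for at least four in five counted steps. 67.8 kcal/mol less 2.6 kcal/mol leaves 65.2 kcal/mol; computed: 65.6 kcal/mol; the gap, 0.4 kcal/mol, lies inside the margin.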